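What is the barrier of the step `C[CH2:1][C@@H:4](C(F)(F)F)[O:6][C:9](C)=[O:2]>>C/[CH:1]=[CH:4]\C(F)(F)F.C[C:9](=[O:6])[OH:2]`, and what does its transition state look like?

The forecaster could see the structures, the bonds that change, the level and the medium, but it could see no number of the calculation. As drawn, from left to right, this step is an ester pyrolysis (syn elimination of an acid from a carboxylic or carbonic ester). In the reactant `C[CH2:1][C@H:4]([O:6][C:9](C)=[O:2])C(F)(F)F`, C1 carries H1 and a methyl group, C4 carries the trifluoromethyl group and the ester oxygen O6, and C9 joins O6 to the carbonyl oxygen O2 and to a second methyl group. H1-O2 forms, while H1-C1 and C4-O6 break. C1-C4 rises to a double bond in the alkene `C/C=C\C(F)(F)F`. In the acid `C[C:9](=[O:6])[OH:2]`, O6-C9 rises to a double bond and C9-O2 drops to a single bond.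

The forecaster reasoned that O2 would pluck H1 from C1 as C4-O6 broke, all in one cyclic transition state. It reasoned that the trifluoromethyl group would resist positive charge on C4, since that group would strongly withdraw electrons. The forecaster concluded that the barrier should be raised, because the pathway would be denied the stabilisation of incipient carbocation character at C4. It expected a barrier somewhat above that of a simple secondary ester. The same effect should leave C4-O6 less stretched than in an unsubstituted secondary ester, and the forecaster judged that stretch to be modest. It expected H1 to stand roughly midway between C1 and O2. The forecaster expected the transition state to sit near the middle of the reaction coordinate, resembling neither end.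

Turning to the calculation, energies are given in free energy (harmonic, 1 atm) at ωB97M-V/def2-TZVP//B3LYP-D3(BJ)/def2-SVP in the gas phase, unless something else is named, and a barrier is counted from the reactant at its lowest located minimum. How high is the climb? On the geometries optimised at B3LYP-D3(BJ)/def2-SVP, the saddle point's and those of the minima on both sides, the barrier in free energy (harmonic, 1 atm) above the reactant at its lowest located minimum in the gas phase comes to 47.3 kcal/mol at B3LYP-D3(BJ)/def2-SVP, 56.8 kcal/mol at M06-2X/6-31G(d), 54.5 kcal/mol at M06-2X/def2-TZVP, 49.4 kcal/mol at PBE0-D3(BJ)/def2-TZVP and 52.5 kcal/mol at ωB97M-V/def2-TZVP. The blind forecast of 46.0 kcal/mol for the barrier in free energy (harmonic, 1 atm) above the reactant at its lowest located minimum at ωB97M-V/def2-TZVP//B3LYP-D3(BJ)/def2-SVP in the gas phase was 6.5 kcal/mol too low. Between the two sides of the step stands a 3.3 kcal/mol reaction energy in free energy (harmonic, 1 atm) between the separate, relaxed molecules of the two sides at ωB97M-V/def2-TZVP//B3LYP-D3(BJ)/def2-SVP in the gas phase. The medium enters next. Going from the gas phase to the SMD (solvation model based on density) continuum model of acetonitrile at B3LYP-D3(BJ)/def2-SVP, in electronic energy, moves the barrier, counted from the reactant at its lowest located minimum, by 0.2 kcal/mol, which counts as about the same. Going from the gas phase to the SMD (solvation model based on density) continuum model of toluene at B3LYP-D3(BJ)/def2-SVP, in electronic energy, moves the barrier, counted from the reactant at its lowest located minimum, by 0.1 kcal/mol, which counts as about the same.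

What kind of path is this? The path has a single stage. At the saddle point the reacting atoms form a ring of six atoms. The calculation finds a single imaginary frequency of 1451i cm-1. H1-O2 makes up 50% of the stretching of the three forming and breaking bonds in the imaginary mode, while H1-C1 makes up 49% of the stretching of the three forming and breaking bonds in the imaginary mode. C4-O6 makes up 1% of the stretching of the three forming and breaking bonds in the imaginary mode. The geometry of the ring includes an angle H1-C1-C4-O6 of -9° at the transition state.

The breaking carbon-oxygen bond goes from C4-O6 measuring 1.43 Å at the reactant end of the path to C4-O6 measuring 1.96 Å at the transition state. The forecast of 1.95 Å for C4-O6 was 0.01 Å too short, which counts as a hit. The bond that gives up the hydrogen has H1-C1 measuring 1.10 Å at the reactant end of the path and H1-C1 measuring 1.33 Å at the transition state. For the forming bond, the optimised structures have H1-O2 measuring 0.98 Å at the product end of the path and H1-O2 measuring 1.29 Å at the transition state. The forecast of 1.25 Å for H1-O2 was 0.04 Å too short, which counts as a hit.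

How far has each bond come? The bond orders are of Wiberg's kind, in the IAO basis and the charges are IAO charges, at B3LYP-D3(BJ)/def2-SVP. The three bonds drawn as forming or breaking show a bond order of 0.38 for H1-O2 at the transition state, a bond order of 0.44 for H1-C1 and a bond order of 0.38 for C4-O6. Beside them stand a bond order of 1.35 for C1-C4, a bond order of 1.43 for O6-C9 and a bond order of 1.43 for C9-O2. The hydrogen in transit carries 0.14 e on H1 at the reactant end of the path and 0.28 e on H1 at the transition state. The ester oxygen carries -0.36 e on O6 at the reactant end of the path and -0.46 e on O6 at the transition state. The bond order of C4-O6 at the transition state, 0.38, is smaller than that of H1-C1, 0.44. H1-O2 has made 48% of its change in bond order at the transition state. H1-C1 has made 54% of its change in bond order, and C4-O6 has made 59% of its change in bond order. At the transition state, C4-O6 and H1-C1 are about equally far along. On average the three forming and breaking bonds stand at 54% of their change in bond order at the transition state. On the overall position of the saddle point, the blind forecast that the transition state would be central holds: the transition state is central.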